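Start with the drawing of `C[C:5]1=[C:8](O)[CH2:1][CH2:6][NH:2]1`: a five-membered ring of N2, C5, C8, C1 and C6, with a hydroxyl group on C8, a double bond between C8 and C5, and a methyl group on C5. The hydrogen member, `O[C:8]1=[CH:5][NH:2][CH2:6][CH2:1]1`, is the same ring with a hydrogen on C5, and that is the one change. The labelled step for the methyl member is `C[C:5]1=[C:8](O)[CH2:1][CH2:6][NH:2]1>>C/[C:5]([C:8](O)=[CH2:1])=[NH+:2]/[CH2-:6]`. As drawn, C6-C1 breaks, C1-C8 and C5-N2 rise to double bonds and C8-C5 drops to a single bond. C5 carries the varied group and stands at one end of C8-C5. It is bonded to neither C6 nor C1, and its ring neighbours are C8 and N2.

What should a methyl group do there? The forecaster judged that the distance to C6-C1 would rule out any direct effect. It pictured C5 as a carbon that would come to share a positive charge with N2. It reasoned that a methyl group on such a carbon would stabilize that charge in the transition state and the product, and that a hydrogen would offer no such help. A good share of that help should reach the barrier. The forecaster concluded that the methyl member would have the lower barrier, and it guessed a figure for the gap.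

Barriers are counted from the minimum at the reactant end of the path; unless something else is named they are given in electronic energy, in the gas phase, at ωB97M-V/def2-TZVP//B3LYP-D3(BJ)/def2-SVP. The blind forecast that the methyl member would have the lower barrier does not hold: the barrier in electronic energy above the minimum at the reactant end of the path at ωB97M-V/def2-TZVP//B3LYP-D3(BJ)/def2-SVP in the gas phase for the methyl member, 51.5 kcal/mol, is higher than that for the hydrogen member, 48.9 kcal/mol. The size of the gap: the blind forecast of 3.0 kcal/mol for the gap by which the methyl member would lie below the other, both barriers taken in electronic energy above the minimum at the reactant end of the path at ωB97M-V/def2-TZVP//B3LYP-D3(BJ)/def2-SVP in the gas phase, came out 5.6 kcal/mol too large. Set side by side, the barrier in electronic energy above the minimum at the reactant end of the path at ωB97M-V/def2-TZVP//B3LYP-D3(BJ)/def2-SVP in the gas phase of the methyl member lies 2.6 kcal/mol above that of the hydrogen member.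

Now the two transition states. A note for reading them: the bond orders are of Wiberg's kind, in the IAO basis, at B3LYP-D3(BJ)/def2-SVP. The bond to measure is the one that breaks, and here C6-C1 at the transition state of the hydrogen member, 2.43 Å, and that bond at the transition state of the methyl member, 2.45 Å, are about the same. For the position along the path, the transition state is late in both members.

Where does the step end? The open chains are `[CH2:1]=[C:8](O)/[C:5](C)=[NH+:2]\[CH2-:6]` for the methyl member and `[CH2:1]=[C:8](O)/[CH:5]=[NH+:2]\[CH2-:6]` for the hydrogen member, each drawn with a positive formal charge on N2 and a negative one on C6. The reaction energy in electronic energy between the minima at the two ends of the path at ωB97M-V/def2-TZVP//B3LYP-D3(BJ)/def2-SVP in the gas phase for the hydrogen member, 36.8 kcal/mol, is lower than that for the methyl member, 41.9 kcal/mol. At this level, and counted from the reactant, the guess that the methyl group would stabilize the product does not hold either.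

One more pair belongs in these notes, for the same two paths. The methyl member has a barrier for the methyl member of 44.8 kcal/mol in electronic energy above the minimum at the reactant end of the path at B3LYP-D3(BJ)/def2-SVP in the gas phase. The hydrogen member comes to a barrier for the hydrogen member of 42.2 kcal/mol in electronic energy above the minimum at the reactant end of the path at B3LYP-D3(BJ)/def2-SVP in the gas phase.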